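Hydroxyl groups sit on three of the four reacting atoms in `[H]/[N:4]=[C:6](O)\[C:9](O)=[CH:1]\O>>O[C@@H:1]1[NH:4][C:6](O)=[C:9]1O`: on C1, C6 and C9, while N4, the fourth, bears a hydrogen. The steps of its class are taken from two public data sets and computed anew: those in which the same pattern of bonds between the same elements forms, breaks and changes in order.

What is the reactant? The reactant `[H]/[N:4]=[C:6](O)\[C:9](O)=[CH:1]\O` is an open chain with a backbone of four atoms, N4, C6, C9 and C1, and a hydroxyl group on each of the three carbons. N4 and C6 share a double bond, C9 and C1 share a second one, and a single bond joins C6 to C9. N4 and C1 stand at the two ends of the chain, and C1 also bears a hydrogen.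

What sits on the chain beyond these groups? Nothing else: it carries no carbon substituent, and the three hydroxyl groups and the hydrogens on N4 and C1 are all that it bears.

Which bonds change? The two ends of the chain join: C1-N4 forms, and no bond breaks. C9-C1 drops to a single bond, C6-N4 drops to a single bond, and C6-C9 rises to a double bond. N4 and C1 keep their hydrogens, and each hydroxyl group stays on its carbon. At the saddle point the reacting atoms form a ring of four atoms.

What is new in the product `O[C:6]1=[C:9](O)[C@H:1](O)[NH:4]1`? It has a ring of four atoms, with the nitrogen between C1 and C6 and the double bond between C6 and C9. C1 is now a saturated ring carbon, drawn as a stereocentre, and bears its hydroxyl group and hydrogen.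

Electronic energies in the gas phase, barriers from the minimum at the reactant end of the path; both levels on geometries from B3LYP-D3(BJ)/def2-SVP. This step's barrier reads 55.8 kcal/mol at M06-2X/def2-TZVP and 54.1 kcal/mol at ωB97M-V/def2-TZVP, a move by -1.7 kcal/mol. Its class, 261 steps computed alike, has a median of -1.6 kcal/mol for that change, with eight of ten from -2.2 kcal/mol to -1.2 kcal/mol: this step lies inside that span. A next step of this class computed alike: its barrier at M06-2X/def2-TZVP plus the class's median, give or take 0.6 kcal/mol, is what to expect at ωB97M-V/def2-TZVP: it held in eight of ten or more of these steps. On this step itself 55.8 kcal/mol with the median added gives 54.2 kcal/mol, 0.1 kcal/mol from the 54.1 kcal/mol at ωB97M-V/def2-TZVP: within that allowance; taken as it is, the barrier at M06-2X/def2-TZVP misses that at ωB97M-V/def2-TZVP by 1.7 kcal/mol; this step is one of the 261 steps counted.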